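Here is the reaction, and I want you to read it for the bonds that have to be made and broken: `FC(F)(F)c1cccc([C:7]#[N+:2][O-:3])c1.COC(=O)[C:8]#[C:6]C(F)(F)F>>COC(=O)[c:8]1[c:7](-c2cccc(C(F)(F)F)c2)[n:2][o:3][c:6]1C(F)(F)F`. The step drawn here, read from left to right, is a 1,3-dipolar cycloaddition of a nitrile oxide to an alkyne. Two bonds have to be made, C7-C8 and O3-C6. Is there a bond that has to break outright? There is none: C7-N2 and C8-C6 each keep their two atoms joined, and each drops to a double bond in the product when you draw its ring with alternating bonds.

Now look at what carries those atoms. What is the nitrile oxide? Its C7 sits on a benzene ring, and a trifluoromethyl group sits on the same ring in the meta position to C7. C7 has a triple bond to N2, N2 bears the formal plus charge, and O3, bonded to N2, bears the formal minus charge. That gives a chain of three atoms, C7, N2 and O3, with C7 and O3 as its two ends. And the alkyne? Its triple bond joins C8 and C6. C8 carries a methyl ester group, attached through the carbonyl carbon of the ester, and C6 carries a trifluoromethyl group. None of the reacting atoms bears a hydrogen, in either molecule.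

Which end meets which? The labels tell you: C7, the carbon with the benzene ring, joins C8, the carbon with the ester, and O3 joins C6, the carbon with the trifluoromethyl group. At the saddle point the reacting atoms form a ring of five atoms: C7, N2, O3, C6 and C8. The product has a new ring running through those same atoms, and its formal charges are gone: C7 bears the benzene ring, C8 the ester, C6 the trifluoromethyl group, and N2 and O3 bear no substituent.

In this class two molecules meet at the saddle point; level, geometries and harmonic frequencies: B3LYP-D3(BJ)/def2-SVP; ideal gases, 298.15 K, 1 atm each; barriers count from the separated molecules. Added here are the changes in zero-point energy and thermal enthalpy and the entropy term, which is minus the temperature times the change in entropy. The barrier goes from 3.3 kcal/mol in electronic energy to 19.0 kcal/mol in free energy: by +15.7 kcal/mol. By itself the entropy term is +15.5 kcal/mol: two molecules that moved freely are one unit at the saddle point, and that motion is now vibration. In the 118 reactions counted for this class the median correction is +13.4 kcal/mol, four in five from +11.8 kcal/mol to +15.2 kcal/mol; here it lies over that range. What to try on a further reaction of the class: add 13.4 kcal/mol, allow a margin of 1.8 kcal/mol; at least four cases in five stayed inside that. For this reaction the sum is 16.7 kcal/mol, the computed barrier 19.0 kcal/mol: a gap of 2.3 kcal/mol, outside the margin.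

How often such an estimate holds was counted on some computed cases of the class; for further cases it may hold less often.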